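A careful reader asks what the forecaster had in hand. It could see the drawn structures and the bonds that change, and it could see no number of the calculation. Two things remained hidden: what the step costs, and how long the changing bonds are at the saddle point.

The reaction as drawn is `c1ccc(cc1)C[N:2](CCC[CH2:5][Br:4])Cc1c(C)n(-c2ccc(F)cc2)c(c1)C>>Cc1n(-c2ccc(F)cc2)c(C)cc1C[N+:2]1([CH2:5]CCC1)Cc1ccccc1.[Br-:4]`. As drawn, the step is a displacement of bromide by an amine of the same chain, which closes a ring. On the left, N2 carries a benzyl group, a methylene group on the pyrrole ring and a four-carbon chain whose end carbon C5 bears Br4. N2-C5 forms and C5-Br4 breaks. The right side holds a cation with a five-membered ring, and a bromide anion.

What would such a step cost? The forecaster reasoned that turning a neutral molecule into a cation and an anion should be costly. It thought that the tertiary amine should be a good nucleophile, and it thought that bromide on a primary carbon should be a good leaving group. The forecaster assumed that the tether should bend the attack angle somewhat, at a small cost.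

And the transition state? The forecaster judged the step to be uphill toward separated charge, so it expected a late transition state. It expected C5-Br4 to be stretched so that charge could build on bromine. It expected N2-C5 to be fairly advanced, with the tether helping to hold the nitrogen close.

What does the calculation say on the cost? Both energies and geometries stem from the neural network potential OrbMol v2. The measure is gas-phase electronic energy, from the minimum on the reactant side, unless said otherwise. The step has a barrier of 25.5 kcal/mol. The blind guess of 21.0 kcal/mol for the barrier lies 4.5 kcal/mol under the calculated value. What separates the two sides in energy? Here the calculation shows a -0.8 kcal/mol reaction energy, between the minima at either end, with the products still together as an ion pair. The path began from one initial conformer.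

What does the transition state look like? GFN2-xTB yielded the bond orders, of Wiberg's kind. The saddle point shows N2-C5 with a bond order of 0.29 at the transition state beside C5-Br4 with a bond order of 0.59. By these bond orders, the transition state lies earlier than the forecaster expected.

How long is the breaking bond? The optimised reactant has C5-Br4 of length 1.96 Å at the path's start, and the transition state has C5-Br4 of length 2.45 Å at the saddle. The forecast of 2.50 Å for C5-Br4 is 0.05 Å longer than the calculated value.

And the new bond? The calculated structures give N2-C5 at 1.50 Å at the path's product end and N2-C5 at 2.10 Å in the transition state. The guess of 2.05 Å for N2-C5 is 0.05 Å shorter than the calculated value. The potential approximates ωB97M-V in def2-TZVPD.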